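The forecaster could see the two drawn molecules, the product, the list of bonds that change, the method and the medium; no computed length, energy or charge was on view. What the drawings show is this: partner A is `[CH2-:5]/[N+:8](C)=[CH:1]/C#N`, which bears C1, C5 and N8, and partner B is `[CH2:2]=[CH:7]C`, which bears C2 and C7. In partner A the nitrogen N8 carries a methyl group and a formal positive charge, with two carbon neighbours inside the reacting set. C5 is a bare methylene end drawn with the negative charge, and C1 bears the cyano group. In partner B the atom C2 is the open methylene end of the double bond and C7 bears the methyl group. In the product `C[C@H:7]1[CH2:2][CH2:5][N:8](C)[C@H:1]1C#N` the new bonds C1-C7 and C5-C2 tie these atoms into a saturated five-membered ring around nitrogen.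

From these drawings the forecaster reasoned that the cyano group pulls charge away from C1 and should leave that carbon the poorer nucleophile of the two ends. It reasoned that C5 would hold the greater share of the negative charge and would be the more reactive end. On the alkene the forecaster judged that C2 should be the natural place for attack, while C7 was thought to be the less willing acceptor. The forecaster concluded that C5-C2 should be the shorter contact at the saddle point and that C1-C7 should be the longer one. For the height of the barrier the forecaster argued that an alkene without any activating group should be a sluggish partner, and that the cyano group should calm the ylide. It expected the cost of bringing two free molecules together to come on top. On the position of the saddle point the forecaster reasoned that neither partner would change its polarisation strongly, so the saddle point should lie midway along the path.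

Now to the calculation, starting with geometry. The endo saddle point, a ring of five reacting atoms, has C1-C7 measuring 2.49 Å at the transition state. On this contact, the forecast of 2.45 Å for C1-C7 came out 0.04 Å too short, which counts as a hit. The other new bond appears in the optimised structure as C5-C2 measuring 2.31 Å. The forecast of 2.20 Å for C5-C2 came out 0.11 Å too short, which counts as a hit.

The next question is how high the saddle point lies. A word on conventions: unless something else is named, an energy here is a free energy (low modes after Grimme, 1 atm) at ωB97X-D/def2-TZVP on geometries from B3LYP-D3(BJ)/def2-SVP in the gas phase, and a barrier is counted from the separated molecules. For this addition the computed result is a barrier in free energy (low modes after Grimme, 1 atm) above the separated molecules at ωB97X-D/def2-TZVP//B3LYP-D3(BJ)/def2-SVP in the gas phase that comes to 18.8 kcal/mol. Set against that number, the blind forecast of 24.0 kcal/mol for the barrier in free energy (low modes after Grimme, 1 atm) above the separated molecules at ωB97X-D/def2-TZVP//B3LYP-D3(BJ)/def2-SVP in the gas phase came out 5.2 kcal/mol too high. The ring closure itself comes with a reaction energy of -42.8 kcal/mol in free energy (low modes after Grimme, 1 atm) between the separate, relaxed molecules of the two sides at ωB97X-D/def2-TZVP//B3LYP-D3(BJ)/def2-SVP in the gas phase.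

What remains is how far bonding has come at the saddle point. For the terms used, the charges are IAO charges and the bond orders are of Wiberg's kind, in the IAO basis, at B3LYP-D3(BJ)/def2-SVP. By that count, C1-C7 has made 25% of its change in bond order at the transition state, and C5-C2 has made 32% of its change in bond order. Over both, the two forming bonds have made 28% of their change in bond order on average. As to where the saddle point lies on the path, the blind forecast that the transition state would be central does not hold: the saddle point is early.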